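Start with what sits on the reacting atoms. The reactant `N/[CH:4]=[C:1](\O)[CH:8]=O` is a chain of three carbons. C4 carries the amino group and one hydrogen. C1, in the middle, carries the hydroxyl group and is drawn with a double bond to C4. C8 is the aldehyde carbon, joined to C1, and it carries H8. In the product `N[C@H:4]1[C:8](=O)[C@H:1]1O` the same three carbons make a three-membered ring, with C8 as the ketone carbon and with the amino and hydroxyl groups on the two saturated ring carbons.

Reading one drawing against the other, C8-C4 forms and closes the ring. C8-H8 breaks and C1-H8 forms, so the aldehyde hydrogen moves over to the neighbouring carbon. C1-C4 drops to a single bond. No atom leaves the molecule. At the transition state the reacting atoms C1, C4, C8 and H8 form a ring of four atoms.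

What would one expect from the drawings alone? The forecaster reasoned that C4 is the nucleophilic end of the chain and that C8 is the electrophilic end, but it was probably mistaken about C4, since the amino and aldehyde groups make C4 electrophilic and C1 the more nucleophilic carbon. From its premise it reasoned that C4 should attack C8 to begin with, and that C1 would then be left short of electrons. The hydrogen on C8 was expected to slide over to C1 only afterwards, as a hydride. The forecaster concluded that the path would run in two stages over a single saddle point. It thought that closing the small ring and giving up the conjugated chain would cost much energy, so that the transition state should look like the product and come late. The barrier itself was expected to be high.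

Now to the path itself, and two conventions come ahead of it. For the energies, what follows is electronic energy at B3LYP-D3(BJ)/def2-SVP in the gas phase wherever nothing else is named, with each barrier counted from the minimum at the reactant end of the path. For the bonds, by bond order is meant the Wiberg bond order in the IAO basis, by charge the IAO charge.

The place to look at the start of the stretch is the gap between C4 and C8, and where H8 stands: at 2% of the stretch of the path in which the bonds change the electronic energy at B3LYP-D3(BJ)/def2-SVP in the gas phase is 55.1 kcal/mol above the minimum at the reactant end of the path, with C1-H8 at 2.09 Å (bond order 0.01), C8-C4 at 2.05 Å (0.15), C8-H8 at 1.11 Å (0.88).

Next comes the top of the path. The calculation finds a barrier of 97.3 kcal/mol in electronic energy above the minimum at the reactant end of the path at B3LYP-D3(BJ)/def2-SVP in the gas phase. A second functional on the same geometry gives a barrier of 95.9 kcal/mol in electronic energy above the minimum at the reactant end of the path at ωB97M-V/def2-TZVP//B3LYP-D3(BJ)/def2-SVP in the gas phase. On the height of the climb, the blind forecast of 48.0 kcal/mol for the barrier in electronic energy above the minimum at the reactant end of the path at B3LYP-D3(BJ)/def2-SVP in the gas phase lies 49.3 kcal/mol under the calculated value.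

Where on the stretch does this top sit? The transition state lies at 58% of the stretch of the path in which the bonds change. The blind forecast that the transition state would be late does not hold: judged by how far the bond changes have come, the transition state is central.

How do the two bonds to the migrating hydrogen behave? In the calculation, along the path C8-H8 and C1-H8 change together. As to ring closure against hydrogen arrival, the blind forecast that C8-C4 would change before C1-H8 along the path gets no firm call: the printed bond orders point both ways, with C8-C4 ahead near the start of the stretch and C1-H8 slightly ahead near its end. Concerning the shape of the path, the forecast that the path would run in two stages does not hold: the path runs in one stage.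

What remains is the product end, where the thing to check is the new ring bond and the new home of H8: at 97% of the stretch of the path in which the bonds change the electronic energy at B3LYP-D3(BJ)/def2-SVP in the gas phase is 57.1 kcal/mol above the minimum at the reactant end of the path, with C1-H8 at 1.11 Å (bond order 0.88), C8-C4 at 1.65 Å (0.83), C8-H8 at 2.00 Å (0.02).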